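The bonds to be made and broken can be read off the drawing: `CC[CH:8]=[C:9]=O.O=[C:6]=[CH:2]Br>>CC[C@H:8]1[C:9](=O)[C@H:2](Br)[C:6]1=O`. As drawn, from left to right, this step is a [2+2] cycloaddition of two ketenes to a cyclobutane-1,3-dione. On the left stands `CC[CH:8]=[C:9]=O`, ethylketene: C8 carries an ethyl group and a hydrogen, and C9 is the central ketene carbon, bonded to oxygen. On the right stands `O=[C:6]=[CH:2]Br`, bromoketene: C2 carries a bromine and a hydrogen, and C6 is its central carbon, bonded to oxygen. The new bond C8-C6 joins the substituted end of ethylketene to the central carbon of bromoketene, and the new bond C9-C2 joins the central carbon of ethylketene to the substituted end of bromoketene. C8-C9 drops to a single bond, and C2-C6 drops to a single bond. The product `CC[C@H:8]1[C:9](=O)[C@H:2](Br)[C:6]1=O` has a four-membered ring with the carbonyl carbons C9 and C6 opposite each other, and C8 and C2 are both drawn as stereocentres. Every barrier here is an electronic energy at B3LYP-D3(BJ)/def2-SVP; each barrier stands above the separated molecules; nothing was optimised in a solvent model: the gas-phase geometries are kept, and the energy in such a model is computed on them as they are. For this step a barrier of 8.3 kcal/mol in the gas phase stands beside one of 3.8 kcal/mol in a conductor-like polarizable continuum model of toluene: a change of -4.5 kcal/mol. With 51 steps of this class counted, the barrier shifts by a median of -2.5 kcal/mol, in eight of ten steps by -3.5 kcal/mol to -1.7 kcal/mol; this step, itself not counted, lies below that span. If a further step of this class is in question, to get the barrier in the conductor-like model of toluene, take 2.5 kcal/mol off the one in the gas phase; the margin on that is 1.0 kcal/mol, the span's greatest distance from the median; the margin is as wide as the shift scatters in the class and says nothing of a model's accuracy. Carried out on this step, the rule gives 8.3 kcal/mol less 2.5 kcal/mol, that is 5.8 kcal/mol, beside 3.8 kcal/mol computed in the conductor-like model of toluene; the gap, 2.0 kcal/mol, lies outside the margin; without the 2.5 kcal/mol of the rule the gap is 4.5 kcal/mol.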